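How far does the barrier of this hydrogen shift move between two kinds of calculation, and what do I allow for on the next step of its kind?

Let us take it slowly, and begin with what sits at the reacting atoms in the drawing. Here is the reaction: `Fc1cccc([C:5]#[N+:1][N-:10][C:3]2=[C:7]([CH3:4])CCC2)c1>>Fc1cccc(/[CH:5]=[N:1]/[N:10]=[C:3]2/CCC[C:7]2=[CH2:4])c1`.

In the reactant, C5 carries a fluorophenyl ring, with the fluorine meta to C5, and a triple bond to N1. N1 bears a positive formal charge and is joined to N10, which bears a negative one. N10 is bonded to C3, a member of a five-membered carbon ring. C3 is double-bonded to C7, its neighbour in that ring. C7 carries a methyl group, C4, and H4 is one of the three hydrogens on C4.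

The step drawn here, read from left to right, is a [1,6] shift of hydrogen from a methyl group, cis to the dipole on the far carbon of the vinyl group, to the nitrile carbon of an N-vinyl nitrile imine, giving an azine. This shift is one of two rival steps of this nitrile imine, and this calculation does not show it to beat the other, ring closure to a 4H-pyrazole.

Now for the bonds. H4-C4 breaks and H4-C5 forms. C4-C7 rises to a double bond, C7-C3 drops to a single bond, and C3-N10 rises to a double bond. N1-C5 is drawn as a triple bond on the left and as a double bond on the right. In the product, C5 bears the former H4 beside the fluorophenyl ring, and C4 is a methylene end on the ring. The two nitrogens stand between two carbon-nitrogen double bonds and carry no formal charge.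

Gas phase, electronic energies, barriers from the reactant at its lowest located minimum; the geometries come from B3LYP-D3(BJ)/def2-SVP. From B3LYP-D3(BJ)/def2-SVP to ωB97M-V/def2-TZVP this step's barrier goes from 25.4 kcal/mol to 25.9 kcal/mol: by +0.5 kcal/mol. Eight of ten of the 99 steps of its class computed alike show a move between -0.2 kcal/mol and +2.3 kcal/mol, with a median of +1.3 kcal/mol: this step lies inside that span. Here the allowance outweighs the class's median move, +1.3 kcal/mol; take the barrier at B3LYP-D3(BJ)/def2-SVP of a next step computed alike and add the median of its class; the barrier at ωB97M-V/def2-TZVP should lie within 1.5 kcal/mol of that: no fewer than eight of ten counted steps lay within the allowance. On this step itself the barrier at B3LYP-D3(BJ)/def2-SVP lies 0.5 kcal/mol from the one at ωB97M-V/def2-TZVP; the median added brings it to 26.7 kcal/mol, 0.8 kcal/mol away: within the allowance; for this one step adding the median widens the miss. The 99 steps counted include this step.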